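The question asks how high the barrier of one step comes out at five levels of theory, and how far the number differs from level to level.

The step is drawn as `CN=[C:4]=[N:1]Cc1ccccc1.C[C:5](=[O:7])[OH:2]>>C/N=[C:4](/[NH:1]Cc1ccccc1)[O:7][C:5](C)=[O:2]`. On the left, C4 stands between two nitrogens and is doubly bonded to both: N1, which carries the benzyl group, and a second nitrogen, which carries a methyl group. In the acid, C5 bears a methyl group, is doubly bonded to O7 and singly bonded to O2, and O2 carries H2. Comparing the two sides, C4-O7 and N1-H2 form, and O2-H2 breaks. N1-C4 drops to a single bond, O7-C5 drops to a single bond, and C5-O2 rises to a double bond. The step drawn here, read from left to right, is an addition of a carboxylic acid to a carbodiimide over a ring of six, giving the O-acylisourea.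

The saddle point and the minima on both sides were optimised at B3LYP-D3(BJ)/def2-SVP, and each other level is a single point on those structures. What height does each level assign to this saddle point? Unless something else is named, an energy here is an electronic energy at B3LYP-D3(BJ)/def2-SVP in the gas phase, and a barrier is counted from the complex of the two partners. The reference is a barrier in electronic energy above the complex of the two partners at B3LYP-D3(BJ)/def2-SVP in the gas phase that comes to 15.4 kcal/mol. Then comes a barrier in electronic energy above the complex of the two partners at PBE0-D3(BJ)/def2-SVP//B3LYP-D3(BJ)/def2-SVP in the gas phase that comes to 14.0 kcal/mol. Next stands a barrier in electronic energy above the complex of the two partners at ωB97X-D/def2-SVP//B3LYP-D3(BJ)/def2-SVP in the gas phase that comes to 16.5 kcal/mol. Two levels remain, which share a functional and differ in basis set. One of them yields a barrier in electronic energy above the complex of the two partners at M06-2X/6-31G(d)//B3LYP-D3(BJ)/def2-SVP in the gas phase that comes to 17.9 kcal/mol. The other yields a barrier in electronic energy above the complex of the two partners at M06-2X/6-311+G(d,p)//B3LYP-D3(BJ)/def2-SVP in the gas phase that comes to 18.8 kcal/mol.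

How do the two ends of the path stand to each other? The reference here is a -5.5 kcal/mol reaction energy in electronic energy between the minima at the two ends of the path at B3LYP-D3(BJ)/def2-SVP in the gas phase. Then comes a -10.1 kcal/mol reaction energy in electronic energy between the minima at the two ends of the path at PBE0-D3(BJ)/def2-SVP//B3LYP-D3(BJ)/def2-SVP in the gas phase. Next stands a -8.8 kcal/mol reaction energy in electronic energy between the minima at the two ends of the path at ωB97X-D/def2-SVP//B3LYP-D3(BJ)/def2-SVP in the gas phase. One of the two remaining levels yields a -10.9 kcal/mol reaction energy in electronic energy between the minima at the two ends of the path at M06-2X/6-31G(d)//B3LYP-D3(BJ)/def2-SVP in the gas phase. The other yields a -6.4 kcal/mol reaction energy in electronic energy between the minima at the two ends of the path at M06-2X/6-311+G(d,p)//B3LYP-D3(BJ)/def2-SVP in the gas phase.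

How far does each barrier lie from the reference? The shifts are taken in the same order of levels. To begin, in electronic energy in the gas phase, the change from B3LYP-D3(BJ)/def2-SVP to PBE0-D3(BJ)/def2-SVP//B3LYP-D3(BJ)/def2-SVP lowers the barrier, counted from the complex of the two partners, by 1.4 kcal/mol. Next, in electronic energy in the gas phase, the change from B3LYP-D3(BJ)/def2-SVP to ωB97X-D/def2-SVP//B3LYP-D3(BJ)/def2-SVP raises the barrier, counted from the complex of the two partners, by 1.1 kcal/mol. Then, in electronic energy in the gas phase, the change from B3LYP-D3(BJ)/def2-SVP to M06-2X/6-31G(d)//B3LYP-D3(BJ)/def2-SVP raises the barrier, counted from the complex of the two partners, by 2.5 kcal/mol. Finally, in electronic energy in the gas phase, the change from B3LYP-D3(BJ)/def2-SVP to M06-2X/6-311+G(d,p)//B3LYP-D3(BJ)/def2-SVP raises the barrier, counted from the complex of the two partners, by 3.4 kcal/mol.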